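At the reactant end of the path stand two partners, the diazo compound `CC(=O)C=[N+]=[N-]` and the alkene `CCOC1=CCCC1`. With the reacting atoms numbered, the step as a whole is `CC(=O)[CH:7]=[N+:4]=[N-:5].CCO[C:3]1=[CH:6]CCC1>>CCO[C@@:3]12CCC[C@@H:6]1[C@H:7](C(C)=O)[N:4]=[N:5]2`.

As drawn, from left to right, this step is a 1,3-dipolar cycloaddition of a diazo compound to an alkene.

In the diazo compound, C7 carries one hydrogen and an acetyl group and is doubly bonded to N4, which bears the formal positive charge. N4 is in turn doubly bonded to the terminal N5, which bears the formal negative charge. In the alkene, a double bond joins C3 and C6 within a five-membered carbon ring; C3 carries the ethoxy group and C6 carries one hydrogen.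

Two bonds form, C7-C6 and N5-C3. The new bond C7-C6 joins the carbon bearing the acetyl group to the ring carbon bearing the hydrogen, and the new bond N5-C3 joins the terminal nitrogen to the ring carbon bearing the ethoxy group. C7-N4 drops to a single bond, and C6-C3 drops to a single bond. The atoms C3, C6, C7, N4 and N5 then make up a new ring of five atoms, fused to the carbon ring along C6-C3. In the drawn product, `CCO[C@@:3]12CCC[C@@H:6]1[C@H:7](C(C)=O)[N:4]=[N:5]2`, N4 and N5 are joined by a double bond.

What follows is electronic energy at B3LYP-D3(BJ)/def2-SVP in the gas phase, with each barrier counted from the complex of the two partners, wherever nothing else is named. The bond orders are of Wiberg's kind, in the IAO basis.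

How far apart do C7 and C6 stand on the climb, how far apart do N5 and C3 stand, and what is the energy there? 24% of the way along the stretch of the path in which the bonds change, the electronic energy at B3LYP-D3(BJ)/def2-SVP in the gas phase lies 20.9 kcal/mol above the complex of the two partners; C7-C6 measures 2.33 Å (bond order 0.22), N5-C3 measures 2.39 Å (0.18).

Where does the transition state lie? 35% of the stretch of the path in which the bonds change lies before the transition state.

How high does it stand? The calculation gives a 22.2 kcal/mol barrier at B3LYP-D3(BJ)/def2-SVP in the gas phase, in electronic energy, above the complex of the two partners, beside a 25.1 kcal/mol barrier at ωB97M-V/def2-TZVP//B3LYP-D3(BJ)/def2-SVP in the gas phase, in electronic energy, above the complex of the two partners.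

How far have the bond changes come at the transition state? Judged by how far the bond changes have come at the transition state, 33% on average (under 40% early, over 60% late), the transition state is early; the per cent of the stretch says where it lies on the way, which is another measure.

In the optimised structure of the transition state, the reacting atoms form a ring of five atoms, and the carbonyl group on C7 is s-trans, with its oxygen on the side of its bond to C7 away from the double bond C7-N4. Along the path the bonds change in one stage.

On the descent, C7-C6 and N5-C3 are again the bonds to read. 97% of the way along the stretch of the path in which the bonds change, the electronic energy at B3LYP-D3(BJ)/def2-SVP in the gas phase lies 14.0 kcal/mol below the complex of the two partners; C7-C6 measures 1.58 Å (bond order 0.95), N5-C3 measures 1.67 Å (0.83).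

At 97% of that stretch the path is not yet at its end: the energy there lies 5.8 kcal/mol above the minimum at the product end of the path. The calculation finds a reaction energy of -19.8 kcal/mol at B3LYP-D3(BJ)/def2-SVP in the gas phase, in electronic energy, between the minima at the two ends of the path. With the geometries unchanged, a better level, ωB97M-V/def2-TZVP, gives this step a reaction energy of -28.4 kcal/mol.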